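`O=[c:2]1[o:9][n:3][c:5](-[c:6]2ccc(C3OCCO3)nc2)[o:8]1`

Which bonds have to be made and broken between C6, C5, N3, O9, C2 and O8 in `O=[c:2]1[o:9][n:3][c:5](-[c:6]2ccc(C3OCCO3)nc2)[o:8]1>>O=[C:2]=[O:9].c1c[c:6]([N:3]=[C:5]=[O:8])cnc1C1OCCO1`? As drawn, from left to right, this step is a loss of carbon dioxide from a dioxazolone to an isocyanate (the Lossen type).

What is the molecule on the left? It is `O=[c:2]1[o:9][n:3][c:5](-[c:6]2ccc(C3OCCO3)nc2)[o:8]1`, with a five-membered ring of C2, O9, N3, C5 and O8. C2 stands between O9 and O8 and carries a carbonyl oxygen outside the ring. N3 stands between O9 and C5. C5 stands between N3 and O8 and carries C6, a carbon of a pyridine ring.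

What stands on the right? There are two molecules. One is carbon dioxide, `O=[C:2]=[O:9]`, made up of C2, O9 and the carbonyl oxygen. The other is the isocyanate `[O:8]=[C:5]=[N:3][c:6]1ccc(C2OCCO2)nc1`, in which N3 carries C6 and C5, and C5 carries O8.

Which bonds change between the two sides? C6-N3 forms as the one new bond. C6-C5, N3-O9 and C2-O8 break. C6 passes from C5 to N3, taking the pyridine ring with it. O9-C2 rises to a double bond in the carbon dioxide, and C5-O8 rises to a double bond in the isocyanate.

What stands around the reacting atoms? C6 has two ring neighbours, both carbons bearing hydrogen, and one of them is bonded to the pyridine nitrogen. Across the ring from C6, the carbon next to the pyridine nitrogen carries a dioxolane ring, attached through the carbon between that ring's two oxygens. None of C2, C5 and N3 bears a hydrogen.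

One set of geometries, optimised at B3LYP-D3(BJ)/def2-SVP, serves both levels; each reaction energy is taken between the separate, relaxed molecules of the two sides; electronic energies in the gas phase are used throughout. The reaction energy of this step is -40.6 kcal/mol at M06-2X/def2-TZVP, -39.2 kcal/mol at ωB97M-V/def2-TZVP; that is a shift of +1.4 kcal/mol. In this class, with 256 steps counted, shifts run from +1.4 kcal/mol to +1.9 kcal/mol in eight cases of ten, with a median of +1.6 kcal/mol; this step, one of those counted, lies at the lower end of that span. For a further step of this class, add 1.6 kcal/mol to its reaction energy at M06-2X/def2-TZVP to estimate the one at ωB97M-V/def2-TZVP, usually to within 0.3 kcal/mol, as far as that span reaches from the median; that margin is on the change of level alone. Applied to this step, the rule turns -40.6 kcal/mol into -39.0 kcal/mol (plus 1.6 kcal/mol); the value computed at ωB97M-V/def2-TZVP is -39.2 kcal/mol; the two values lie 0.2 kcal/mol apart, inside the margin.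

How often such an estimate holds was counted on some computed cases of the class; for further cases it may hold less often.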